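`CO[C:4]([O:5][CH2:1][C:2](c1ccccc1)=[CH2:7])=[S:6]>>CO[C:4](=[O:5])[S:6][CH2:7][C:2](c1ccccc1)=[CH2:1]`

`CO[C:4]([O:5][CH2:1][C:2](OC(F)(F)F)=[CH2:7])=[S:6]>>CO[C:4](=[O:5])[S:6][CH2:7][C:2](OC(F)(F)F)=[CH2:1]`

The two reactions drawn here belong to one class: read from left to right, each is a [3,3] rearrangement of an O-allylic thiono compound to the S-allylic thiolo compound, drawn as one step.

Both reactions share one reacting framework. In the phenyl member and the trifluoromethoxy member alike, a methoxy group stands on the thiocarbonyl carbon C4, which carries S6 by a double bond and O5 by a single bond. O5 is joined to the methylene carbon C1, C1 is joined to C2, and C2 carries the terminal methylene carbon C7 by a double bond. The six atoms S6, C4, O5, C1, C2 and C7 thus form an open chain with S6 and C7 at its two ends. In the same step, S6-C7 forms and O5-C1 breaks. C4-O5 rises to a double bond, S6-C4 drops to a single bond, C1-C2 rises to a double bond, and C2-C7 drops to a single bond. The one group that is changed sits on C2: a phenyl ring in the phenyl member, and a trifluoromethoxy group, attached through its oxygen, in the trifluoromethoxy member. C2 is an atom next to both C1, which loses a bond, and C7, which gains one. In each product, C4 holds the methoxy group, S6 links C4 to the methylene carbon C7, C1 is the terminal methylene carbon, and C2 keeps its group.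

Both kinds of energy are asked on one set of geometries, optimised at B3LYP-D3(BJ)/def2-SVP, with the harmonic frequencies from there; the numbers compared are barriers at B3LYP-D3(BJ)/def2-SVP in the gas phase; the zero of both barriers is the reactant at its lowest located minimum; a gap is called only where it is larger than 1.0 kcal/mol; a free energy here means 298.15 K and an ideal gas at 1 atm for every molecule. In electronic energy, the phenyl member has a barrier of 23.7 kcal/mol and the trifluoromethoxy member one of 28.3 kcal/mol: the two lie 4.6 kcal/mol apart, and the phenyl member has the lower barrier. The phenyl member's barrier stands at 23.4 kcal/mol and the trifluoromethoxy member's at 26.9 kcal/mol in free energy, a gap of 3.5 kcal/mol with the phenyl member as the lower. The change from electronic energy to free energy moves the phenyl member's barrier by -0.3 kcal/mol and the trifluoromethoxy member's by -1.4 kcal/mol; taken as the trifluoromethoxy member's barrier less the phenyl member's, the gap is +4.6 kcal/mol in electronic energy and +3.5 kcal/mol in free energy, a move of 1.1 kcal/mol. Over 143 counted pairs, made of 121 reactions of this class, barriers move by 0.8 kcal/mol in the median, gaps by 0.5 kcal/mol, each taken without its sign; in eight of ten pairs the gap moves by 1.1 kcal/mol at most; of the 79 pairs whose gap is called in electronic energy, the order is kept in free energy by 61, turned round by none and too close to call for 18; the count holds this pair too. When a further pair of the class is taken up, the gap in electronic energy carries over to free energy as it is, within 1.1 kcal/mol in eight cases of ten; the barriers themselves move somewhat further: 0.8 kcal/mol in the median against 0.5 kcal/mol, less than twice as far; how true the harmonic treatment is lies outside these numbers. The gap of this pair moves by 1.1 kcal/mol, which lies within the 1.1 kcal/mol of eight in ten; the pair's order holds: the phenyl member has the lower barrier in electronic energy and in free energy.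

How often such an estimate holds was counted on some computed cases of the class; for further cases it may hold less often.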